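We start with the forecaster's first thought, and that thought needs only the drawing on the board. Here it is: `COC(=O)c1cc[c:5](-[c:4]2[n:3][o:2][c:9](=O)[o:8]2)cn1>>COC(=O)c1cc[c:5]([N:3]=[C:4]=[O:8])cn1.O=[C:9]=[O:2]`. The step drawn here, read from left to right, is a loss of carbon dioxide from a dioxazolone to an isocyanate (the Lossen type). Let us read the left side slowly. C4, N3, O2, C9 and O8 make a five-membered ring, C9 carries a carbonyl oxygen, and C4 is joined to C5 of a pyridine ring that also bears an ester group. On the right, C5 is bonded to N3 of the isocyanate, and C9 and O2 have left as carbon dioxide. So C5-N3 forms, and C5-C4, N3-O2 and C9-O8 break. C4-O8 rises to a double bond, and O2-C9 rises to a double bond.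

The forecaster thought of the weak N3-O2 bond at once. It reasoned that this bond should stretch readily and be well broken at the transition state. The forecaster pictured C5 bridging C4 and N3 at that point. It expected C5-N3 to be only partly formed there. The forecaster concluded that heavy bond breaking beside incomplete bond making should give a central transition state.

Then comes the cost of the climb. The forecaster argued that the price would be a carbon-carbon bond to the pyridine ring broken while the new carbon-nitrogen bond is still incomplete. It also thought that the ring nitrogen and the ester group would make C5 a poorer migrating group. The forecaster reasoned that this should raise the barrier somewhat, and it reasoned that lost conjugation between the two rings should add a little. The forecaster guessed a figure for the barrier from these costs.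

Now we turn to the saddle point itself. The calculation locates it with a single imaginary frequency of 386i cm-1. What moves in that mode? Of the stretching of the four forming and breaking bonds in the imaginary mode, N3-O2 makes up 44%.

Let us take the weak ring bond next. The path opens with an N3-O2 distance of 1.40 Å at the reactant end of the path, and the saddle point has an N3-O2 distance of 1.91 Å at the transition state. The forecast of 1.95 Å for N3-O2 came out 0.04 Å too long, which counts as a hit.

We move across to the new bond on the pyridine carbon. The path ends with a C5-N3 distance of 1.38 Å at the product end of the path, and the saddle point has a C5-N3 distance of 2.16 Å at the transition state. The forecast of 2.05 Å for C5-N3 came out 0.11 Å too short, which counts as a hit.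

Two breaking bonds are still on our list. The path opens with a C5-C4 distance of 1.46 Å at the reactant end of the path and with a C9-O8 distance of 1.39 Å. At the saddle point we read a C5-C4 distance of 1.53 Å at the transition state and a C9-O8 distance of 2.20 Å.

Lengths alone leave us short of a common yardstick, so we adopt one: bond orders are Wiberg bond orders in the IAO basis and charges are IAO charges, at B3LYP-D3(BJ)/def2-SVP. In the ring we find C4-O8 with a bond order of 1.53 at the transition state and O2-C9 with a bond order of 1.68. The oxygen O8 starts as O8 with a charge of -0.30 e at the reactant end of the path, and the saddle point has O8 with a charge of -0.47 e at the transition state.

How far has each bond come? C5-N3 stands at 13% of its change in bond order, and C5-C4 stands at 20% of its change in bond order. So C5-C4 is less broken at the saddle point than the forecaster expected. On the ring side, N3-O2 stands at 64% of its change in bond order, and C9-O8 stands at 83% of its change in bond order. The four forming and breaking bonds have made 45% of their change in bond order on average. The blind forecast that the transition state would be central holds: the saddle point is central.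

Energy is the last thing on the board. The level is ωB97M-V/def2-TZVP//B3LYP-D3(BJ)/def2-SVP in the gas phase and the energies are given in free energy (harmonic, 1 atm), unless something else is named; a barrier is counted from the reactant at its lowest located minimum. The whole step comes with a reaction energy of -53.6 kcal/mol in free energy (harmonic, 1 atm) between the separate, relaxed molecules of the two sides at ωB97M-V/def2-TZVP//B3LYP-D3(BJ)/def2-SVP in the gas phase. The climb to the saddle point comes out as a barrier of 40.3 kcal/mol in free energy (harmonic, 1 atm) above the reactant at its lowest located minimum at ωB97M-V/def2-TZVP//B3LYP-D3(BJ)/def2-SVP in the gas phase. The blind forecast of 36.0 kcal/mol for the barrier in free energy (harmonic, 1 atm) above the reactant at its lowest located minimum at ωB97M-V/def2-TZVP//B3LYP-D3(BJ)/def2-SVP in the gas phase came out 4.3 kcal/mol too low.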